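`N#Cc1ccc([C@H:8]([CH3:5])[O:1][CH:7]=[O:4])cc1>>N#Cc1ccc([CH:8]=[CH2:5])cc1.[O:1]=[CH:7][OH:4]`

`Fc1ccccc1[C@@H:8]([CH3:5])[O:1][CH:7]=[O:4]>>Fc1ccccc1[CH:8]=[CH2:5].[O:1]=[CH:7][OH:4]`

As drawn, from left to right, either reaction is an ester pyrolysis (syn elimination of an acid from a carboxylic or carbonic ester).

The single change between the two structures is the aryl group on C8: a phenyl ring with a cyano group para to C8 in the 4-cyanophenyl member, and a phenyl ring with a fluorine ortho to C8 in the 2-fluorophenyl member. Each molecule is a formate ester of a secondary benzylic alcohol. C8 carries the aryl ring, one hydrogen, the methyl carbon C5 and the ester oxygen O1, and O1 is joined to the formyl carbon C7, which bears the carbonyl oxygen O4. In both reactions H5-C5 breaks, H5-O4 forms and C8-O1 breaks. C5-C8 rises to a double bond, O1-C7 rises to a double bond, and C7-O4 drops to a single bond. At the transition state the reacting atoms H5, C5, C8, O1, C7 and O4 form a ring of six atoms. The aryl group that differs is attached directly to C8, an atom that loses its bond to oxygen; the cyano group and the fluorine stand further off, on the ring. The products are formic acid, common to both reactions, and a vinylarene that keeps the aryl ring of its member.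

Two barriers that lie 1.0 kcal/mol or less apart count as too close to call; for either member a barrier is the height above the reactant at its lowest located minimum; the numbers compared are barriers at B3LYP-D3(BJ)/def2-SVP in the gas phase; no structure is optimised anew for the other kind of energy: geometries and harmonic frequencies are those of B3LYP-D3(BJ)/def2-SVP; the free energies are for 298.15 K, each molecule taken as an ideal gas at 1 atm.

The 4-cyanophenyl member comes to a barrier of 44.3 kcal/mol in electronic energy, the 2-fluorophenyl member to one of 43.5 kcal/mol; the gap, 0.8 kcal/mol, is too close to call.

For the 4-cyanophenyl member the barrier in free energy is 39.7 kcal/mol, for the 2-fluorophenyl member it is 38.5 kcal/mol; the gap is 1.2 kcal/mol, and the lower barrier is the 2-fluorophenyl member's.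

Between electronic energy and free energy the two barriers move by -4.6 kcal/mol (the 4-cyanophenyl member) and -5.0 kcal/mol (the 2-fluorophenyl member); the 2-fluorophenyl member's barrier less the 4-cyanophenyl member's makes a gap of -0.8 kcal/mol before the change and of -1.2 kcal/mol after, a move of 0.4 kcal/mol.

Over 195 counted pairs, made of 216 reactions of this class, the same change of the kind of energy moves a barrier by 4.7 kcal/mol in the median and a pair's gap by 0.5 kcal/mol, sizes without sign; eight of ten gaps move by 1.1 kcal/mol or less; where the gap is called in electronic energy, in 136 pairs, the order holds in free energy in 125, turns in none and is too close to call in 11; this pair is among those counted.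

If a further pair of this class is in question, carry the gap over from electronic energy to free energy unchanged and allow 1.1 kcal/mol, which covers eight cases of ten; a single barrier is another matter: its median move, 4.7 kcal/mol, is at least twice the gap's, 0.5 kcal/mol; these numbers are on the change of the kind of energy alone, not on how true the harmonic treatment is.

For this pair the gap's move is 0.4 kcal/mol: within the 1.1 kcal/mol that covers eight cases of ten; and an order that cannot be called in electronic energy is called in free energy: the lower barrier is the 2-fluorophenyl member's.

How often such an estimate holds was counted on some computed cases of the class; for further cases it may hold less often.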